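`CN(C)C(=O)[C@@:7]1(C(F)(F)F)[CH2:4][C:3](=O)[O:2]1`

Let us start with what hangs on the ring. The reactant is built around a four-membered ring. C7 carries a trifluoromethyl group and a dimethylamide group, and it is also bonded to the ring oxygen O2 and to the methylene carbon C4. C3 sits between O2 and C4 and carries the carbonyl oxygen of the lactone, so C4 has an acyl carbon on one side and the quaternary carbon C7 on the other. We write the step out so that everyone can follow the labels: `CN(C)C(=O)[C@@:7]1(C(F)(F)F)[CH2:4][C:3](=O)[O:2]1>>CN(C)C(=O)[C:7](C(F)(F)F)=[O:2].O=[C:3]=[CH2:4]`.

As drawn, from left to right, this step is a [2+2] cycloreversion of a beta-lactone to a ketene and a carbonyl compound.

Reading across the arrow, two bonds break, C4-C7 and O2-C3. C4-C3 rises to a double bond in the ketene, and C7-O2 rises to a double bond in the carbonyl fragment. The trifluoromethyl and dimethylamide groups stay on C7, and O2 goes with them, while C3 and C4 leave as the ketene.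

What would one expect from these structures alone? The forecaster pictured the electron pair drifting toward C4 and into the neighbouring carbonyl as C4-C7 stretched. C7 would then take on cationic character, and the ring oxygen lone pair could support it. The forecaster judged this loosening to be the easier motion. The forecaster thought O2-C3 should be harder to break, on the mistaken premise that its heterolysis would leave a poorly stabilised acylium fragment; an acylium ion is in fact well stabilised by its oxygen lone pair. The forecaster expected that bond to give way only once the ketene pi system had largely formed. It expected C4-C7 to lengthen well ahead of O2-C3. The forecaster expected both cleavages to belong to one concerted event, with a single transition state and a single stage. The step should be strongly endothermic with one molecule going to two fragments, and the forecaster reasoned that the transition state would lie late. The forecaster reasoned from fragmentations of this kind for the height of the barrier, and it expected the amide group to lower it somewhat.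

Now we walk the path. Before the first energy goes on the board, barriers are counted from the minimum at the reactant end of the path; unless something else is named they are given in electronic energy, in the gas phase, at B3LYP-D3(BJ)/def2-SVP. For the bonds, the bond orders are of Wiberg's kind, in the IAO basis and the charges are IAO charges.

We keep our eyes on the two ring bonds that break, on their lengths and on their bond orders. 26% into the stretch of the path in which the bonds change, the electronic energy at B3LYP-D3(BJ)/def2-SVP in the gas phase stands at 33.9 kcal/mol above the minimum at the reactant end of the path; C4-C7 is 1.55 Å long (bond order 0.93), O2-C3 is 1.94 Å long (0.53).

Now we move up to the top of the climb and read the same two bonds there. 52% into that stretch the energy stands at 52.3 kcal/mol; C4-C7 is 1.76 Å long (bond order 0.62), O2-C3 is 2.40 Å long (0.11).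

The point at 52% of that stretch is not the path's end: its energy stands 20.8 kcal/mol above the minimum at the product end of the path. The calculation gives a reaction energy of 31.5 kcal/mol in electronic energy between the minima at the two ends of the path at B3LYP-D3(BJ)/def2-SVP in the gas phase.

How high is the top of the climb? The climb comes out as a 52.3 kcal/mol barrier in electronic energy above the minimum at the reactant end of the path at B3LYP-D3(BJ)/def2-SVP in the gas phase. Right beside it stands a 51.4 kcal/mol barrier in electronic energy above the minimum at the reactant end of the path at ωB97M-V/def2-TZVP//B3LYP-D3(BJ)/def2-SVP in the gas phase. On the height of that top, the blind forecast of 42.0 kcal/mol for the barrier in electronic energy above the minimum at the reactant end of the path at B3LYP-D3(BJ)/def2-SVP in the gas phase was 10.3 kcal/mol too low.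

Where does that top lie within the stretch of bond change? The transition state comes at 52% of the stretch of the path in which the bonds change. The blind forecast that the transition state would be late holds: judged by how far the bond changes have come, the transition state is late.

Do the two ring bonds go together or one after the other? O2-C3 is half changed at 28% of the stretch of the path in which the bonds change, and C4-C7 is half changed at 58% of that stretch. O2-C3 is further along than C4-C7 at the transition state. For the sequence, the blind forecast that C4-C7 would change before O2-C3 along the path does not hold: along the path O2-C3 changes before C4-C7.

Which brings us to the shape of the path as a whole: the forecast that the path would run in one stage holds: the path has a single stage.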